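The bonds to account for in `O=[C:9]=[C:4](F)F.C1COC([C:3]#[CH:7])O1>>O=[C:9]1[C:4](F)(F)[CH:7]=[C:3]1C1OCCO1` are C4-C7 and C9-C3: both form, and the drawing shows none that breaks outright. C4-C9 drops to a single bond, and C3-C7 goes from a triple bond to a double bond. As drawn, from left to right, this step is a [2+2] cycloaddition of a ketene with an alkyne to a cyclobutenone. Partner A is `O=[C:9]=[C:4](F)F`, which bears C4 and C9, and partner B is `[CH:7]#[C:3]C1OCCO1`, which bears C3 and C7. C4 carries two fluorines and C9 the oxygen; C3 carries the ring with its two oxygens, and C7 a hydrogen. The drawn product holds a four-membered ring.

What has to be known? Which partner gives electrons to the other? Do the two new bonds grow at one pace, or does one run ahead? Where does the saddle point lie between the two ends, how high is it, and where does the step finish?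

Start with the electrons. Each partner brings a filled and an empty frontier orbital, and the gap from the HOMO of partner A to the LUMO of partner B at B3LYP-D3(BJ)/def2-SVP, 7.2 eV, is larger than the gap from the HOMO of partner B to the LUMO of partner A at B3LYP-D3(BJ)/def2-SVP, 4.6 eV. Does charge move in that direction? Here bond orders are Wiberg bond orders in the IAO basis and charges are IAO charges, at B3LYP-D3(BJ)/def2-SVP. In the calculation, partner A has taken up 0.19 e of charge at the transition state.

Now the saddle point itself. The optimised structure has C4-C7 at 2.82 Å and C9-C3 at 1.96 Å at the transition state. The finished ring has C4-C7 at 1.52 Å at the product end of the path and C9-C3 at 1.50 Å. Bond orders offer a second measure of the same question: the bond order of C4-C7 at the transition state, 0.09, is smaller than that of C9-C3, 0.33. Put as progress, C4-C7 has covered 10% of the way to its product bond order at the transition state, and C9-C3 has covered 33% of the way to its product bond order. The multiple bonds of the partners show a C4-C9 bond order of 1.46 and a C3-C7 bond order of 2.51.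

In what sequence do the bonds change? Along the path C9-C3 changes before C4-C7, and the path runs in two stages through a single transition state, with no minimum between them. And the position between the ends? The saddle point is early, and the two forming bonds have made 21% of their change in bond order on average at the transition state.

That leaves the energies. Unless something else is named, an energy here is an electronic energy at M06-2X/def2-TZVP on geometries from B3LYP-D3(BJ)/def2-SVP in the gas phase and a barrier is counted from the complex of the two partners. How high is the saddle point? The calculation gives a 12.9 kcal/mol barrier above the complex of the two partners, in electronic energy at M06-2X/def2-TZVP//B3LYP-D3(BJ)/def2-SVP in the gas phase. The step finishes with a reaction energy of -65.6 kcal/mol between the minima at the two ends of the path, in electronic energy at M06-2X/def2-TZVP//B3LYP-D3(BJ)/def2-SVP in the gas phase.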